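Here are the two structures, `[N:2]#[C:1][C:6](N)=O` on the left and `[C-:1]#[N+:2][C:6](N)=O` on the right. The forecaster pictured the carbamoyl carbon sliding from the carbon end of the cyano group to its nitrogen end. The drawings ask for two changes. C6-C1 breaks. C6-N2 forms. Both ends of the cyano group stay joined to each other on each side of the arrow.

What would the saddle point look like? The forecaster pictured C6 sitting side-on to the cyano group, with partial bonds to both of its ends. It reasoned that in such an arrangement both partial bonds would be stretched to like lengths, and it expected the bond to nitrogen to be the longer of the two. The forecaster thought that the less stable product should pull the saddle point toward the product side, but it judged that the side-on arrangement would outweigh this, so that the guess was a central transition state.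

And the height of the climb? The forecaster reasoned that the migrating carbon would take on cationic character while the cyano unit would look like an anion. It thought that the lone pair of the amino group could support that cationic carbon, so the barrier should come down against that of a plain alkyl shift. It expected the cost to remain real all the same, since the cyano group would have to be approached from the side and the product should lie above the reactant.

Now to the calculation, and geometry comes before energy. The reacting atoms C6, C1 and N2 form a ring of three atoms at the transition state, and the path has a single stage. Where does the breaking bond start? The optimised reactant has C6-C1 at 1.49 Å at the reactant end of the path. At the saddle point you find C6-C1 at 1.86 Å at the transition state. On that distance, the forecast of 1.88 Å for C6-C1 is 0.02 Å longer than the calculated value and counts as a hit. Turn to the other side of the ring, where the optimised structure has C6-N2 at 1.89 Å. The forecast of 1.92 Å for C6-N2 is 0.03 Å longer than the calculated value and counts as a hit. For reference, the finished bond has C6-N2 at 1.42 Å at the product end of the path.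

How far have the two bonds come by then? A word on terms: by bond order is meant the Wiberg bond order in the IAO basis, by charge the IAO charge, at B3LYP-D3(BJ)/def2-SVP. The computed structure carries a C6-C1 bond order of 0.42 at the transition state and a C6-N2 bond order of 0.34. Counted as progress, C6-C1 has made 57% of its change in bond order, and C6-N2 has made 34% of its change in bond order. You can also take the mean: on average the two forming and breaking bonds stand at 46% of their change in bond order. As to the place of the saddle point on the path, the blind forecast that the transition state would be central holds: the saddle point is central.

You now need an energy, and with it a convention: barriers are counted from the minimum at the reactant end of the path; unless something else is named they are given in electronic energy, in the gas phase, at ωB97M-V/def2-TZVP//B3LYP-D3(BJ)/def2-SVP. Between the two ends the calculation finds a 12.4 kcal/mol reaction energy in electronic energy between the minima at the two ends of the path at ωB97M-V/def2-TZVP//B3LYP-D3(BJ)/def2-SVP in the gas phase. How high is the climb itself? The shift of C6 costs a barrier of 42.6 kcal/mol in electronic energy above the minimum at the reactant end of the path at ωB97M-V/def2-TZVP//B3LYP-D3(BJ)/def2-SVP in the gas phase. For this last item, the blind forecast of 37.0 kcal/mol for the barrier in electronic energy above the minimum at the reactant end of the path at ωB97M-V/def2-TZVP//B3LYP-D3(BJ)/def2-SVP in the gas phase lies 5.6 kcal/mol under the calculated value.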